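We start at the board with the ring of atoms in which the bonds change, and the step as drawn holds it: `COC(=O)[C:8](C(C)=O)=[N+:5]=[N-:1].COCC[C:9]#[CH:7]>>COCC[C:9]1=[CH:7][N:1]=[N:5][C@:8]1(C(C)=O)C(=O)OC`. On the left, C8 carries the ester group and the acetyl group and is bound to N5, and N1 stands at the end of that chain. The alkyne has C7 as its terminal carbon, with its hydrogen, and C9 as the carbon that bears the methoxyethyl chain. At the saddle point the reacting atoms C8, N5, N1, C7 and C9 form a ring of five atoms. Two bonds form: C8-C9 and N1-C7. C8-N5 drops to a single bond in the same step. C9-C7 is drawn triple on the left and double on the right. As drawn, from left to right, this step is a 1,3-dipolar cycloaddition of a diazo compound to an alkyne.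

We have one set of structures to work with. The saddle point and the minima on both sides are optimised at B3LYP-D3(BJ)/def2-SVP, and each other level is a single point on those structures. How high is the barrier at each level? How far apart are the numbers? And what do the two sides of the step come to in energy? Here the level is B3LYP-D3(BJ)/def2-SVP in the gas phase, energies are told in electronic energy and a barrier is measured from the separated molecules, save where something else is named.

We take the shifts in the barrier ahead of the barriers themselves. We hold the functional and change the basis set. From B3LYP-D3(BJ)/def2-SVP to B3LYP-D3(BJ)/def2-TZVP//B3LYP-D3(BJ)/def2-SVP the barrier, counted from the separated molecules, rises by 6.7 kcal/mol; both barriers are in electronic energy in the gas phase. Now we change the functional and hold the basis set of the geometry's own level. From B3LYP-D3(BJ)/def2-SVP to ωB97X-D/def2-SVP//B3LYP-D3(BJ)/def2-SVP the barrier, counted from the separated molecules, rises by 5.2 kcal/mol; both barriers are in electronic energy in the gas phase. Then we change functional and basis set in one move. From B3LYP-D3(BJ)/def2-SVP to ωB97X-D/6-311+G(d,p)//B3LYP-D3(BJ)/def2-SVP the barrier, counted from the separated molecules, rises by 9.1 kcal/mol; both barriers are in electronic energy in the gas phase.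

Now we write the barriers on the board, in the same sequence. The optimised saddle point starts us off with a barrier that comes to 17.2 kcal/mol above the separated molecules, in electronic energy at B3LYP-D3(BJ)/def2-SVP in the gas phase. The change of basis set brings a barrier that comes to 23.9 kcal/mol above the separated molecules, in electronic energy at B3LYP-D3(BJ)/def2-TZVP//B3LYP-D3(BJ)/def2-SVP in the gas phase. The change of functional brings a barrier that comes to 22.4 kcal/mol above the separated molecules, in electronic energy at ωB97X-D/def2-SVP//B3LYP-D3(BJ)/def2-SVP in the gas phase. The third single point carries a barrier that comes to 26.3 kcal/mol above the separated molecules, in electronic energy at ωB97X-D/6-311+G(d,p)//B3LYP-D3(BJ)/def2-SVP in the gas phase.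

Now the reaction energies, with the levels in that same sequence. For the step as a whole we begin with a reaction energy of -45.1 kcal/mol between the separate, relaxed molecules of the two sides, in electronic energy at B3LYP-D3(BJ)/def2-SVP in the gas phase. Next on the board comes a reaction energy of -34.6 kcal/mol between the separate, relaxed molecules of the two sides, in electronic energy at B3LYP-D3(BJ)/def2-TZVP//B3LYP-D3(BJ)/def2-SVP in the gas phase. Beside it we write a reaction energy of -49.7 kcal/mol between the separate, relaxed molecules of the two sides, in electronic energy at ωB97X-D/def2-SVP//B3LYP-D3(BJ)/def2-SVP in the gas phase. The column closes with a reaction energy of -43.2 kcal/mol between the separate, relaxed molecules of the two sides, in electronic energy at ωB97X-D/6-311+G(d,p)//B3LYP-D3(BJ)/def2-SVP in the gas phase.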